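`Clc1ccc([CH:7]=[N+:1]=[N-:3])cc1.COC(OC)[C:2]#[CH:6]`

I need two new bonds, C7-C6 and N3-C2, and this is the reaction that has to make them: `Clc1ccc([CH:7]=[N+:1]=[N-:3])cc1.COC(OC)[C:2]#[CH:6]>>COC(OC)[C:2]1=[CH:6][C@@H:7](c2ccc(Cl)cc2)[N:1]=[N:3]1`. The step drawn here, read from left to right, is a 1,3-dipolar cycloaddition of a diazo compound to an alkyne. I start on the left of the arrow. C7 carries one hydrogen and a benzene ring. That ring has a chlorine across from C7. C7 is bonded to N1, and N1 is bonded to N3, the end of the chain. N1 has the formal plus charge and N3 the formal minus charge. In the other reactant, C2 and C6 share the triple bond. C6 carries one hydrogen. C2 carries a carbon with two methoxy groups and a hydrogen.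

Now the right of the arrow. C7 has bonds to C6, N1, its hydrogen and the benzene ring, four in all. C7-N1 drops to a single bond. C6-C2 is drawn triple on the left and double on the right. N3-N1 is drawn double on both sides. The ring in the drawn product has five atoms. Going round it I meet C2, C6, C7, N1 and N3. Both new bonds stand in that ring.

I have the structures. Now I want numbers, so I fix my terms. Unless something else is named, an energy here is an electronic energy at B3LYP-D3(BJ)/def2-SVP in the gas phase and a barrier is counted from the complex of the two partners. The bond orders are of Wiberg's kind, in the IAO basis.

My attention goes to C7-C6 and N3-C2. 24% of the way along the stretch of the path in which the bonds change, the electronic energy at B3LYP-D3(BJ)/def2-SVP in the gas phase lies 18.2 kcal/mol above the complex of the two partners; C7-C6 measures 2.32 Å (bond order 0.21), N3-C2 measures 2.37 Å (0.17).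

Where does the transition state lie? 32% of the stretch of the path in which the bonds change lies before the transition state. How far have the bond changes come there? Judged by how far the bond changes have come at the transition state, 27% on average (under 40% early, over 60% late), the transition state is early; the per cent of the stretch says where it lies on the way, which is another measure. How high does it stand? The calculation gives a 19.0 kcal/mol barrier at B3LYP-D3(BJ)/def2-SVP in the gas phase, in electronic energy, above the complex of the two partners. Beside it I place a 20.4 kcal/mol barrier at ωB97M-V/def2-TZVP//B3LYP-D3(BJ)/def2-SVP in the gas phase, in electronic energy, above the complex of the two partners.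

I commit to that and move on. Along the path the bonds change in one stage.

Then I return to C7-C6 and N3-C2. 76% of the way along the stretch of the path in which the bonds change, the electronic energy at B3LYP-D3(BJ)/def2-SVP in the gas phase lies 10.6 kcal/mol below the complex of the two partners; C7-C6 measures 1.70 Å (bond order 0.88), N3-C2 measures 1.85 Å (0.77). The point at 76% of that stretch is not the path's end: its energy stands 31.2 kcal/mol above the minimum at the product end of the path. The step carries a reaction energy of -41.8 kcal/mol at B3LYP-D3(BJ)/def2-SVP in the gas phase, in electronic energy, between the minima at the two ends of the path.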